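Cyanomethyl member: `N#CC/[CH:4]=[CH:3]/[CH2:2][O:7][CH:9]=[CH2:5]>>N#CC[C@@H:4]([CH2:5][CH:9]=[O:7])[CH:3]=[CH2:2]`. 2-Pyridyl member: `c1ccc(/[CH:4]=[CH:3]/[CH2:2][O:7][CH:9]=[CH2:5])nc1>>c1ccc([C@H:4]([CH2:5][CH:9]=[O:7])[CH:3]=[CH2:2])nc1`. Taken from left to right as drawn, the one reaction is a Claisen-type [3,3]-sigmatropic rearrangement of an allyl vinyl or allyl aryl ether, sulfide or amine and so is the other.

One change separates the two structures: C4 carries a cyanomethyl group in the cyanomethyl member and a 2-pyridyl ring in the 2-pyridyl member. Left-hand side of each: an ether. O7 holds a vinyl group through C9, with C5 as its methylene end, and an allyl chain through C2, then C3 and C4. Right-hand side of each: an aldehyde, with O7 as the carbonyl oxygen on C9. C5 is a methylene between C9 and C4, and C4 also bears a vinyl group made of C3 and C2, with C2 as its methylene end. Bonds, once for both: C5-C4 is the new bond and O7-C2 is lost. C9-O7 rises to a double bond, C2-C3 rises to a double bond, C5-C9 drops to a single bond and C3-C4 drops to a single bond. The changed group sits directly on C4, an atom whose bonds change, on both sides. In the cyanomethyl member a methylene joins C4 and the cyano group, which stands one carbon off; in the 2-pyridyl member the ring carbon next to the ring nitrogen is joined to C4.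

In the solvent model no structure is relaxed again: reactants and products stand as optimised in the gas phase; which member has the lower, that is the more negative, reaction energy is said only for differences above 1.0 kcal/mol; either member's reaction energy is a difference between the reactant and the product, each at its lowest located minimum: right-hand side less left-hand side; only the medium changes; the reaction energies stay electronic and at B3LYP-D3(BJ)/def2-SVP. The cyanomethyl member's reaction energy in the gas phase amounts to -17.5 kcal/mol, the 2-pyridyl member's to -10.2 kcal/mol: a difference of 7.3 kcal/mol, and the cyanomethyl member lies lower. The cyanomethyl member has a reaction energy of -17.5 kcal/mol in a conductor-like polarizable continuum model of toluene, the 2-pyridyl member one of -11.3 kcal/mol; the two differ by 6.2 kcal/mol, with the cyanomethyl member the lower. On paper, the 2-pyridyl member's reaction forwards and the cyanomethyl member's backwards add up to an exchange, whose energy is the 2-pyridyl member's reaction energy less the cyanomethyl member's. Between the gas phase and the conductor-like model of toluene the shifts in reaction energy are 0.0 kcal/mol for the cyanomethyl member, -1.1 kcal/mol for the 2-pyridyl member; with its sign, the difference is +7.3 kcal/mol before and +6.2 kcal/mol after the change, 1.1 kcal/mol apart. The count for this class covers 1,477 pairs built from 1,515 reactions: 0.3 kcal/mol is the median size of a difference's change, 0.6 kcal/mol that of a reaction energy's shift; in eight pairs out of ten the change is 0.6 kcal/mol or less; a lower member is named in the gas phase in 1,083 pairs; in the conductor-like model of toluene that member stays lower in 1,015, gives way in none, and the call is too close in 68; this pair is part of that count. For one more pair from the class, take the difference as it stands in the gas phase and use that value in the conductor-like model of toluene: eight pairs out of ten stay within 0.6 kcal/mol; of the 1,083 ranked pairs the ranking survives in 1,015; for a single reaction energy the median shift is 0.6 kcal/mol, two times the difference's 0.3 kcal/mol or more; agreement between the two settings is counted; the accuracy of the continuum model is a separate matter. Carried over unchanged, this pair's difference would be off by 1.1 kcal/mol, outside the 0.6 kcal/mol allowed; the ranking is the same both times: the cyanomethyl member lies lower in the gas phase and in the conductor-like model of toluene.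

How often such an estimate holds was counted on some computed cases of the class; for further cases it may hold less often.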